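`CS[c:2]1o[cH:1][cH:8][cH:4]1.COC(OC)[CH:7]=[O:6]`

You asked: when the group on C2 of the furan is changed, what happens to the barrier for the aldehyde adding across the ring?

Let us begin with the drawing, taking the methylthio member: `CS[c:2]1o[cH:1][cH:8][cH:4]1.COC(OC)[CH:7]=[O:6]>>COC(OC)[C@@H:7]1[C@@:2]2(SC)O[C@H:1]([CH:8]=[CH:4]2)[O:6]1`. C2 carries the varied group, and it is bonded to the ring oxygen and to C4. C1, on the other side of the ring oxygen, carries a hydrogen. In the partner, `COC([CH:7]=[O:6])OC`, C7 carries a hydrogen, O6 and the dimethoxymethyl group.

Two bonds form, C2-C7 and C1-O6. At the transition state the reacting atoms make a ring of six atoms: C2, C4, C8, C1, O6 and C7. Going to the product, C4-C8 rises to a double bond, while C2-C4, C8-C1 and C7-O6 each drop to a single bond.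

Now set the four furans side by side: `CS[c:2]1[cH:4][cH:8][cH:1]o1`, `Cl[c:2]1[cH:4][cH:8][cH:1]o1`, `Br[c:2]1[cH:4][cH:8][cH:1]o1` and `CC[c:2]1[cH:4][cH:8][cH:1]o1`. The group that differs stands directly on a carbon that takes a new bond. The chloro and bromo members form a pair, each with a halogen atom on C2. The methylthio member has sulfur there, and the ethyl member has carbon.

The forecaster reasoned that positive character would build up on C2, and that the group there would decide the barrier. It reasoned that the sulfur lone pairs of the methylthio group would stabilise this charge best and give the lowest barrier. The forecaster expected that the ethyl group would activate more weakly and come next. The forecaster argued that both halogens would withdraw electron density and make the furan less reactive. It thought that bromine would stabilise C2 somewhat better than chlorine and sit below it. The forecaster expected that chloro would give the highest barrier, as the most withdrawing group with the poorest donation.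

Before we look at any energy, one convention: unless the sentence names something else, read every energy as electronic energy at ωB97M-V/def2-TZVP on geometries from B3LYP-D3(BJ)/def2-SVP in the gas phase and every barrier as measured from the separated molecules. As to the ranking of the four, the blind forecast that the barriers would rise in the order the methylthio member, the ethyl member, the bromo member and the chloro member does not hold: in rising order of the barrier in electronic energy above the separated molecules at ωB97M-V/def2-TZVP//B3LYP-D3(BJ)/def2-SVP in the gas phase: the ethyl member, 19.9 kcal/mol; the methylthio member, 21.0 kcal/mol, and the bromo member, 21.2 kcal/mol, and the chloro member, 21.4 kcal/mol, about the same. These four members span a range of 1.5 kcal/mol between the lowest and the highest value of the barrier in electronic energy above the separated molecules at ωB97M-V/def2-TZVP//B3LYP-D3(BJ)/def2-SVP in the gas phase in the series. On the same structures, a second measure is a range of 1.7 kcal/mol between the lowest and the highest value of the barrier in electronic energy above the separated molecules at B3LYP-D3(BJ)/def2-SVP in the gas phase in the series.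

What does the reaction energy do from member to member? The calculation sets a reaction energy for the methylthio member of -1.7 kcal/mol in electronic energy between the separate, relaxed molecules of the two sides at ωB97M-V/def2-TZVP//B3LYP-D3(BJ)/def2-SVP in the gas phase. With chlorine on C2 there is a reaction energy for the chloro member of -2.2 kcal/mol in electronic energy between the separate, relaxed molecules of the two sides at ωB97M-V/def2-TZVP//B3LYP-D3(BJ)/def2-SVP in the gas phase. Bromine on C2 brings a reaction energy for the bromo member of -2.1 kcal/mol in electronic energy between the separate, relaxed molecules of the two sides at ωB97M-V/def2-TZVP//B3LYP-D3(BJ)/def2-SVP in the gas phase. The ethyl furan has a reaction energy for the ethyl member of -3.1 kcal/mol in electronic energy between the separate, relaxed molecules of the two sides at ωB97M-V/def2-TZVP//B3LYP-D3(BJ)/def2-SVP in the gas phase.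

Now look at the geometry of the saddle point, starting from the new carbon-carbon bond. The optimised structures have C2-C7 measuring 1.92 Å at the transition state of the methylthio member and C2-C7 measuring 1.91 Å at the transition state of the chloro member. Beside these stand C2-C7 measuring 1.91 Å at the transition state of the bromo member and C2-C7 measuring 1.89 Å at the transition state of the ethyl member.

Bond orders come next, and by bond order is meant the Wiberg bond order in the IAO basis, at B3LYP-D3(BJ)/def2-SVP. How far have the two forming bonds come? With the methylthio group on C2, C2-C7 has made 61% of its change in bond order at the transition state of the methylthio member, and C1-O6 has made 43% of its change in bond order. With chlorine there, C2-C7 has made 59% of its change in bond order at the transition state of the chloro member, and C1-O6 has made 41% of its change in bond order. For bromine, C2-C7 has made 59% of its change in bond order at the transition state of the bromo member, and C1-O6 has made 41% of its change in bond order. For the ethyl group, C2-C7 has made 62% of its change in bond order at the transition state of the ethyl member, and C1-O6 has made 41% of its change in bond order. At the transition state of the ethyl member, C2-C7 is further along than C1-O6.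

One figure remains, for how evenly the two bonds change. Here we have a synchronicity of 0.83 at the transition state of the methylthio member and a synchronicity of 0.82 at the transition state of the chloro member. Beside them stand a synchronicity of 0.82 at the transition state of the bromo member and a synchronicity of 0.80 at the transition state of the ethyl member. As for its place along the path, the transition state is central in all four members.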